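We stand at the reactant end of the path, with the whole step written across the board: `O=[S:6]1CCCC1.Fc1cc(F)cc([C:1](=[O:7])[O:5][OH:9])c1>>O=[S:6]1(=[O:9])CCCC1.Fc1cc(F)cc([C:1]([OH:7])=[O:5])c1`. On the left we have two molecules, and we take them one at a time. One is `O=[S:6]1CCCC1`, a five-membered ring of one sulfur and four carbons, with one oxygen on the sulfur. That sulfur carries the label S6. The other is `[O:7]=[C:1]([O:5][OH:9])c1cc(F)cc(F)c1`, a benzene ring with two fluorines and a peracid group. Let us walk along that group from the ring: C1 is doubly bonded to O7 and singly bonded to O5, O5 is bonded to O9, and O9 holds H9.

Now we read across to the right. S6 carries a second oxygen, and that oxygen is O9, so S6-O9 forms and O9-O5 breaks. The former H9 now stands on O7, so O9-H9 breaks and H9-O7 forms. In the acid group on the right, C1-O7 drops to a single bond and O5-C1 rises to a double bond.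

The step drawn here, read from left to right, is an oxidation of a sulfoxide to a sulfone by a peracid. The barrier is computed for the neutral sulfoxide and the neutral peracid in the gas phase, so it gives no rate, and this step alone does not show how a sulfoxide compares with its sulfide.

Two conventions go on the board next. The bond orders are of Wiberg's kind, in the IAO basis. Unless something else is named, barriers are counted from the complex of the two partners and given in electronic energy, in the gas phase, at B3LYP-D3(BJ)/def2-SVP.

We put our finger on S6 and O9, and on the O9-O5 bond beside them: once 26% of the stretch of the path in which the bonds change lies behind, the electronic energy at B3LYP-D3(BJ)/def2-SVP in the gas phase has come to 10.3 kcal/mol above the complex of the two partners; S6-O9 measures 2.19 Å (bond order 0.28), H9-O7 measures 1.73 Å (0.11), O9-H9 measures 1.00 Å (0.75), O9-O5 measures 1.73 Å (0.60).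

Where does the transition state lie? The transition state comes at 30% of the stretch of the path in which the bonds change. At that saddle point the calculation gives a barrier that comes to 10.4 kcal/mol above the complex of the two partners, in electronic energy at B3LYP-D3(BJ)/def2-SVP in the gas phase. Next to it on the board we write a barrier that comes to 19.7 kcal/mol above the complex of the two partners, in electronic energy at ωB97M-V/def2-TZVP//B3LYP-D3(BJ)/def2-SVP in the gas phase.

How far have the four forming and breaking bonds come there? The four forming and breaking bonds have made 21% of their change in bond order at the transition state, on average: by that measure (under 40% early, over 60% late) it is early; where it lies on the way, in per cent of the stretch, is another measure. Of S6-O9 and O9-O5, which has come further at the transition state? At the transition state, O9-O5 is further along than S6-O9.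

Do the bonds change together or one after the other? Along the path O9-O5 changes before S6-O9, and along the path S6-O9 changes before H9-O7. The path runs in one stage. Placing O9-O5 and S6-O9 on the path, we note that O9-O5 has made half of its change by 35% of the stretch of the path in which the bonds change, and S6-O9 has made half of its change by 54% of that stretch. What of the two bonds at H9, do they change together or one after the other? Along the path H9-O7 and O9-H9 change together, and H9-O7 has made half of its change by 89% of the stretch of the path in which the bonds change.

We turn to H9 and O7, and to O9 as it stands on S6: once 100% of the stretch of the path in which the bonds change lies behind, the electronic energy at B3LYP-D3(BJ)/def2-SVP in the gas phase has come to 34.6 kcal/mol below the complex of the two partners; S6-O9 measures 1.59 Å (bond order 1.01), H9-O7 measures 1.06 Å (0.65), O9-H9 measures 1.56 Å (0.19), O9-O5 measures 2.36 Å (0.02). The path goes on beyond the point at 100% of that stretch: the energy there is still 31.2 kcal/mol above the minimum at the product end of the path. Over the whole path the calculation gives a reaction energy that comes to -65.8 kcal/mol between the minima at the two ends of the path, in electronic energy at B3LYP-D3(BJ)/def2-SVP in the gas phase. A basis as small as def2-SVP describes oxidised sulfur poorly. On the same geometries the more reliable ωB97M-V/def2-TZVP gives this step a reaction energy of -80.4 kcal/mol.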